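What did the forecaster have in front of it? The two drawn molecules, the list of bonds that change, the level and the medium. It had no energy, no length and no bond order from any calculation. I start from the same place.

The molecules come first. Partner A is `C=[C:7]=[N:9][NH2:6]`, which bears H6, N6, C7 and N9, and partner B is `[N:1]#[C:4]N`, which bears N1 and C4. The whole change is `N[C:4]#[N:1].C=[C:7]=[N:9][NH2:6]>>[H]/[N:6]=[N:9]/[C:7](=C)/[C:4](N)=[N:1]\[H]`. I read the bonds off the drawing. C4-C7 forms. N1-H6 forms. N6-H6 breaks. C7-N9 drops to a single bond, and N9-N6 rises to a double bond. C4-N1 is drawn triple on one side and double on the other. The reacting atoms close a ring of six at the transition state: H6, N6, N9, C7, C4, N1.

Now the forecast, kept brief. The forecaster reasoned that both carbons of the new bond are electrophilic ends of their groups. It reasoned, mistakenly, that the amino group on the nitrile would dull it as a taker of hydrogen; that group in fact makes N1 more basic. The forecaster concluded that the helpful polarity should run through the hydrogen transfer. It thought that H6 on N6 is acidic, and it wrongly thought that moving H6 toward N1 would build negative character on C4; protonating a nitrile's nitrogen makes its carbon more positive. The forecaster expected the transfer of H6 to be well under way at the saddle point. It pictured H6 roughly midway between the two nitrogens, and it expected the distance to N1 to be somewhat the shorter of the two. For the barrier the forecaster argued that such additions to nitriles should be sluggish. It expected the cumulated double bonds and the acidic hydrogen to ease the climb. With H6 near the middle and a clearly exothermic step, the forecaster judged that the transition state would be central.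

Then I go to the computed structure, bond by bond. I begin with the hydrogen and its new neighbour. The optimised saddle point has N1-H6 at 1.65 Å at the transition state. On that distance, the forecast of 1.25 Å for N1-H6 is 0.40 Å shorter than the calculated value. Next the bond that H6 has to leave. It starts as N6-H6 at 1.02 Å at the reactant end of the path, and the saddle point shows N6-H6 at 1.07 Å at the transition state. The forecast of 1.32 Å for N6-H6 is 0.25 Å longer than the calculated value. The carbon-carbon contact remains. In the calculation I find C4-C7 at 1.93 Å, against C4-C7 at 1.51 Å at the product end of the path.

Lengths are one measure. Bond orders are another, and I need a convention for them: by bond order is meant the Wiberg bond order in the IAO basis, by charge the IAO charge, at B3LYP-D3(BJ)/def2-SVP. I take the carbon-carbon bond again: C4-C7 has covered 45% of the way to its product bond order at the transition state. For the two bonds to hydrogen, N1-H6 has covered 19% of the way to its product bond order, and N6-H6 has covered 20% of the way to its product bond order. As for the sequence, along the path N6-H6 lags behind C4-C7. One overall figure is at hand: on average the three forming and breaking bonds stand at 28% of their change in bond order at the transition state. Where does the saddle point sit on the path? The blind forecast that the transition state would be central does not hold: the transition state is early.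

The energy is left. I fix the convention before I name any value: the level is ωB97M-V/def2-TZVP//B3LYP-D3(BJ)/def2-SVP in the gas phase and the energies are given in electronic energy, unless something else is named; a barrier is counted from the complex of the two partners. I look at the end of the path before the top. The step closes with a -15.7 kcal/mol reaction energy in electronic energy between the minima at the two ends of the path at ωB97M-V/def2-TZVP//B3LYP-D3(BJ)/def2-SVP in the gas phase. Then the top. The climb comes out as a 29.2 kcal/mol barrier in electronic energy above the complex of the two partners at ωB97M-V/def2-TZVP//B3LYP-D3(BJ)/def2-SVP in the gas phase. Against that height, the blind forecast of 22.0 kcal/mol for the barrier in electronic energy above the complex of the two partners at ωB97M-V/def2-TZVP//B3LYP-D3(BJ)/def2-SVP in the gas phase lies 7.2 kcal/mol under the calculated value.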